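The bonds to be made and broken are named by the atom labels of the reaction `FC(F)(F)[C:9]#[N+:3][O-:2].COC[C:7]#[CH:4]>>COC[c:7]1[o:2][n:3][c:9](C(F)(F)F)[cH:4]1`. As drawn, from left to right, this step is a 1,3-dipolar cycloaddition of a nitrile oxide to an alkyne. On the left stand two molecules. The nitrile oxide `FC(F)(F)[C:9]#[N+:3][O-:2]` has a chain of three labelled atoms, C9, N3 and O2: C9 is triple-bonded to N3, N3 carries a formal positive charge, O2 carries a formal negative charge, and C9 bears a trifluoromethyl group. The alkyne `COC[C:7]#[CH:4]` has its triple bond between C7 and C4; C4 is a terminal carbon with one hydrogen, and C7 bears a methoxymethyl group, a methylene linked through an ether oxygen to a methyl. The right side is one molecule, `COC[c:7]1[o:2][n:3][c:9](C(F)(F)F)[cH:4]1`, a neutral ring of five atoms in the sequence O2, N3, C9, C4, C7. Two new bonds appear on this side: C9-C4 forms between the carbon of the nitrile oxide and the terminal alkyne carbon, and O2-C7 forms between the oxygen and the alkyne carbon with the methoxymethyl group. The product ring holds neither of the two triple bonds of the left side. The formal charges on N3 and O2 are gone as well. By reaction energy is meant the difference between the separate, relaxed molecules of the two sides; all energies are electronic energies in the gas phase; both levels are run on one set of geometries, from B3LYP-D3(BJ)/def2-SVP. This step's reaction energy reads -83.7 kcal/mol at B3LYP/def2-SVP and -88.8 kcal/mol at B3LYP-D3(BJ)/def2-SVP; that is a shift of -5.1 kcal/mol. For this class (231 counted steps), the median shift is -7.0 kcal/mol and eight of ten fall between -8.5 kcal/mol and -5.4 kcal/mol; among those counted, this step lies over that span. With a further step of this class in hand, its reaction energy at B3LYP/def2-SVP less 7.0 kcal/mol stands for the one at B3LYP-D3(BJ)/def2-SVP, with a margin of 1.6 kcal/mol (how far that span reaches from its median); the margin tells how well the one level can stand in for the other in this class, not how accurate either is. Applied to this step, the rule turns -83.7 kcal/mol into -90.7 kcal/mol (less 7.0 kcal/mol); at B3LYP-D3(BJ)/def2-SVP the calculation gives -88.8 kcal/mol, a gap of 1.9 kcal/mol, outside the margin.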